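`C[C:1]([C-:9](C#N)[N+:6](c1cccc(C#N)c1)=[CH2:4])=[O:7]`

The question is how high the barrier of this ring closure stands at each of several levels of theory, when all of them work on one set of structures.

Start at the atoms that react. C4 is a methylene end, doubly bonded to N6, and N6 bears a formal positive charge. N6 also carries an aryl ring with a cyano group on it and is bonded to C9, which bears a formal negative charge. C9 holds a second cyano group and the acyl carbon C1. C1 carries a methyl group and is doubly bonded to O7. The chain C4, N6, C9, C1, O7 thus has the methylene end at one terminus and the acyl oxygen at the other.

The step as drawn is `C[C:1]([C-:9](C#N)[N+:6](c1cccc(C#N)c1)=[CH2:4])=[O:7]>>C[C:1]1=[C:9](C#N)[N:6](c2cccc(C#N)c2)[CH2:4][O:7]1`. The step drawn here, read from left to right, is a ring closure of an acyl azomethine ylide to a 4-oxazoline.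

Reading the two sides, C4-O7 is the new bond, and it joins the two ends of that chain. The product has a five-membered ring holding C1, C9, N6, C4 and O7. In the same drawing, N6-C4 drops to a single bond, C1-O7 drops to a single bond, and C9-C1 rises to a double bond. The formal charges on N6 and C9 are gone in the product.

The saddle point and the minima on both sides were optimised at B3LYP-D3(BJ)/def2-SVP. The other three levels are single points on those structures. What does going from the geometry's own level to each of the others do to the barrier? How high is the barrier at each of them? And what is the reaction energy at each? Energies are given in electronic energy at B3LYP-D3(BJ)/def2-SVP in the gas phase and a barrier is counted from the reactant at its lowest located minimum, unless something else is named.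

Two of the three single points share one functional and differ in basis set. For the first of them, with B3LYP-D3(BJ)/def2-SVP as the reference, M06-2X/6-311+G(d,p)//B3LYP-D3(BJ)/def2-SVP moves the barrier, counted from the reactant at its lowest located minimum, by no more than 1.0 kcal/mol, in electronic energy in the gas phase: the two values count as about the same. For the second, with B3LYP-D3(BJ)/def2-SVP as the reference, M06-2X/6-31G(d)//B3LYP-D3(BJ)/def2-SVP moves the barrier, counted from the reactant at its lowest located minimum, by no more than 0.6 kcal/mol, in electronic energy in the gas phase: the two values count as about the same. The remaining single point has another functional and another basis set. Here, with B3LYP-D3(BJ)/def2-SVP as the reference, PBE0-D3(BJ)/def2-TZVP//B3LYP-D3(BJ)/def2-SVP gives a barrier, counted from the reactant at its lowest located minimum, that is 1.5 kcal/mol lower, in electronic energy in the gas phase.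

Now the barriers themselves, in the same order of levels. Keeping the structures of the saddle point and of the minima on both sides as B3LYP-D3(BJ)/def2-SVP gave them, the barrier in electronic energy above the reactant at its lowest located minimum in the gas phase is 5.4 kcal/mol at B3LYP-D3(BJ)/def2-SVP, 6.4 kcal/mol at M06-2X/6-311+G(d,p), 6.0 kcal/mol at M06-2X/6-31G(d) and 3.9 kcal/mol at PBE0-D3(BJ)/def2-TZVP.

What remains is the energy of the step from end to end, taken in the same order. The starting value is a reaction energy of -10.6 kcal/mol between the reactant and the product, each at its lowest located minimum, in electronic energy at B3LYP-D3(BJ)/def2-SVP in the gas phase. The first of the two single points with a shared functional gives a reaction energy of -13.0 kcal/mol between the reactant and the product, each at its lowest located minimum, in electronic energy at M06-2X/6-311+G(d,p)//B3LYP-D3(BJ)/def2-SVP in the gas phase. The second of them gives a reaction energy of -15.4 kcal/mol between the reactant and the product, each at its lowest located minimum, in electronic energy at M06-2X/6-31G(d)//B3LYP-D3(BJ)/def2-SVP in the gas phase. The remaining single point gives a reaction energy of -14.4 kcal/mol between the reactant and the product, each at its lowest located minimum, in electronic energy at PBE0-D3(BJ)/def2-TZVP//B3LYP-D3(BJ)/def2-SVP in the gas phase.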